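Six atoms make up the ring in which the bonds change, and the fluoro member shows them by their labels: `F/[CH:4]=[CH:1]/[CH:8]=[CH2:5].CN(C)C(=O)C[CH:3]=[O:9]>>CN(C)C(=O)C[C@@H:3]1[C@H:4](F)[CH:1]=[CH:8][CH2:5][O:9]1`. Going round that ring, the atoms are C4, C1, C8 and C5 of the diene, then O9 and C3 of the aldehyde group of `CN(C)C(=O)C[CH:3]=[O:9]`. Two bonds form, C4-C3 and C5-O9. As drawn, C3-O9 drops to a single bond, C4-C1 drops to a single bond, C8-C5 drops to a single bond, and C1-C8 rises to a double bond. All six members share this aldehyde partner, with its dimethylamide group attached through the methylene next to C3.

What differs is the group on C4. That carbon is a reacting atom, the end of the diene that bonds to C3, while C5 at the other end bears two hydrogens in every member. Read by the atom attached to C4, the members fall into groups. The hydrogen member, `[CH2:4]=[CH:1][CH:8]=[CH2:5]`, has two hydrogens on C4. The fluoro, chloro and bromo members carry a halogen atom directly on C4, as in `C=C/C=C/Cl` and `C=C/C=C/Br`. The trifluoromethyl member, `C=C/C=C/C(F)(F)F`, is attached through a carbon bearing three fluorine atoms, and the nitro member, `C=C/C=C/[N+](=O)[O-]`, through a formally positive nitrogen.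

How high is the barrier for each member? And does any other quantity change along with it: the reaction energy, the lengths of the two forming bonds, or how evenly those bonds are made?

For what comes now, energies are given in electronic energy at ωB97M-V/def2-TZVP//B3LYP-D3(BJ)/def2-SVP in the gas phase and a barrier is counted from the separated molecules, unless something else is named. The members are compared by their endo transition states, and the exo ones are left out. In the calculation, in rising order of the barrier in electronic energy above the separated molecules at ωB97M-V/def2-TZVP//B3LYP-D3(BJ)/def2-SVP in the gas phase: the nitro member, 22.1 kcal/mol; the fluoro member, 23.8 kcal/mol; the hydrogen member, 25.0 kcal/mol, and the bromo member, 25.1 kcal/mol, and the trifluoromethyl member, 25.2 kcal/mol, and the chloro member, 25.4 kcal/mol, about the same. The spread amounts to a range of 3.3 kcal/mol between the lowest and the highest value of the barrier in electronic energy above the separated molecules at ωB97M-V/def2-TZVP//B3LYP-D3(BJ)/def2-SVP in the gas phase in the series.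

Does the reaction energy change along with the barrier? For the passage from the two molecules to the ring, in rising order of the reaction energy in electronic energy between the separate, relaxed molecules of the two sides at ωB97M-V/def2-TZVP//B3LYP-D3(BJ)/def2-SVP in the gas phase: the bromo member, -31.7 kcal/mol; the chloro member, -30.5 kcal/mol, and the nitro member, -30.5 kcal/mol, and the fluoro member, -30.2 kcal/mol, and the trifluoromethyl member, -30.0 kcal/mol, about the same; the hydrogen member, -28.2 kcal/mol.

Next come the lengths of the two forming bonds. For the bond that joins the methylene end of the diene to the aldehyde oxygen, the optimised structures stand, in rising order of the length of C5-O9 at the transition state: the nitro member, 1.92 Å; the trifluoromethyl member, 1.98 Å, and the bromo member, 1.99 Å, and the chloro member, 1.99 Å, about the same; the hydrogen member, 2.05 Å; the fluoro member, 2.09 Å.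

Does the C5-O9 distance go along with the barrier here?

Among the six members, in five of the nine pairs that differ in both, the lower barrier in electronic energy above the separated molecules at ωB97M-V/def2-TZVP//B3LYP-D3(BJ)/def2-SVP in the gas phase goes with the shorter C5-O9 distance at the transition state, in the other four with the longer: the two do not go one way together.

The other forming bond, C4-C3, involves the atom bearing the varied group. The calculation has C4-C3 measuring 1.98 Å at the transition state of the fluoro member, C4-C3 measuring 2.02 Å at the transition state of the hydrogen member and C4-C3 measuring 2.06 Å at the transition state of the chloro member. Beside these stand C4-C3 measuring 2.07 Å at the transition state of the bromo member, C4-C3 measuring 2.09 Å at the transition state of the trifluoromethyl member and C4-C3 measuring 2.11 Å at the transition state of the nitro member.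

Does the C4-C3 distance go along with the barrier here?

Among the six members, in four of the eight pairs that differ in both, the lower barrier in electronic energy above the separated molecules at ωB97M-V/def2-TZVP//B3LYP-D3(BJ)/def2-SVP in the gas phase goes with the shorter C4-C3 distance at the transition state, in the other four with the longer: the two do not go one way together; in one further pair the barrier differs though that distance does not.

For the last question, by bond order is meant the Wiberg bond order in the IAO basis, at B3LYP-D3(BJ)/def2-SVP. How far have the two forming bonds come, and how evenly? The transition state is central in all six members. On average the two forming bonds stand at 42% of their change in bond order at the transition state of the fluoro member, and on average the two forming bonds stand at 44% of their change in bond order at the transition state of the nitro member. Taking the two forming bonds one by one, C4-C3 is further along than C5-O9 at the transition state of the fluoro member, with a synchronicity of 0.81 at the transition state of the fluoro member. In the same respect, C5-O9 and C4-C3 are about equally far along at the transition state of the nitro member, with a synchronicity of 0.98 at the transition state of the nitro member.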